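The forecaster in this case saw the structures, the bonds that change, the level of theory and the medium, and it saw no number of the calculation. Hidden from it were the height of the barrier, the lengths of the forming bonds at the transition state and the look of that point. The reaction as drawn was `Clc1ccccc1[C:5]#[N+:4][O-:7].C[C:1]#[C:3]Br>>C[c:1]1[o:7][n:4][c:5](-c2ccccc2Cl)[c:3]1Br`. As drawn, from left to right, this step is a 1,3-dipolar cycloaddition of a nitrile oxide to an alkyne. Partner A is `[O-:7][N+:4]#[C:5]c1ccccc1Cl`, which bears N4, C5 and O7, and partner B is `C[C:1]#[C:3]Br`, which bears C1 and C3.

The drawings can be read directly. C5 carries the chlorinated aryl ring and is triple-bonded to N4, and N4 carries O7. C1 bears the methyl group, C3 bears the bromine, and a triple bond joins them. Two new bonds must form, C5-C3 and O7-C1. They close a five-membered ring of O7, N4, C5, C3 and C1.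

The forecaster reasoned that the dipole carbon was the larger, softer terminus. It concluded that the oxygen end would trail. It expected C5-C3 to be the shorter of the two forming bonds at the transition state, and it gave each bond a length of its own. For the barrier, the forecaster reasoned that the aryl group should somewhat stabilise the dipole and raise the climb. It expected the bromine to lower the alkyne orbital energies and partly compensate. It guessed a single figure for the barrier above the complex of the two partners. The forecaster reasoned that both new bonds would still be long next to their final single-bond values. The forecaster concluded that the transition state would be early.

The discussion can now turn to the computed path, and the path runs in one stage. The optimised saddle point has C5-C3 at 2.26 Å at the transition state, and the forecast of 2.20 Å for C5-C3 was 0.06 Å too short, which counts as a hit. Its second forming bond appears as O7-C1 at 2.33 Å. The forecast of 2.42 Å for O7-C1 was 0.09 Å too long, which counts as a hit. The closed ring then has C5-C3 at 1.43 Å at the product end of the path and O7-C1 at 1.35 Å.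

How far have the bonds come at the saddle point? Charges are IAO charges and bond orders are Wiberg bond orders in the IAO basis, at B3LYP-D3(BJ)/def2-SVP. The forming bonds appear as C5-C3 with a bond order of 0.24 at the transition state and O7-C1 with a bond order of 0.19. The bonds inside the partners appear as N4-O7 with a bond order of 1.41, C5-N4 with a bond order of 2.10 and C3-C1 with a bond order of 2.51. C5-C3 has covered 20% of the way to its product bond order, and O7-C1 has covered 17% of the way to its product bond order. C5-C3 and O7-C1 are about equally far along at the transition state, with a synchronicity of 0.90 at the transition state. The two forming bonds have made 18% of their change in bond order on average at the transition state. The blind forecast that the transition state would be early holds: this is an early transition state.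

Charge is the next question. The calculation assigns a net charge of 0.02 e on partner A at the transition state and a net charge of -0.02 e on partner B at the transition state. At the carbon terminus of the dipole, the path opens with a charge of 0.00 e on C5 at the reactant end of the path and arrives at a charge of 0.04 e on C5 at the transition state. At the oxygen terminus, it opens with a charge of -0.36 e on O7 at the reactant end of the path and arrives at a charge of -0.31 e on O7 at the transition state.

The energies need a stated convention. The setting, unless another is named: electronic energy, ωB97M-V/def2-TZVP//B3LYP-D3(BJ)/def2-SVP, the gas phase, with a barrier measured from the complex of the two partners. Another level enters for the split between the cost of distorting the partners and the energy of their interaction. The 16.9 kcal/mol of electronic energy to distort partner A, the 9.4 kcal/mol of electronic energy to distort partner B and the electronic interaction energy of -15.1 kcal/mol between them add up to the barrier of 11.2 kcal/mol in electronic energy above the separated molecules at B3LYP-D3(BJ)/def2-SVP in the gas phase. The step as a whole comes with a reaction energy that comes to -80.9 kcal/mol in electronic energy between the minima at the two ends of the path at ωB97M-V/def2-TZVP//B3LYP-D3(BJ)/def2-SVP in the gas phase. For the climb out of the complex, the calculation yields a 21.2 kcal/mol barrier in electronic energy above the complex of the two partners at ωB97M-V/def2-TZVP//B3LYP-D3(BJ)/def2-SVP in the gas phase. The blind forecast of 14.0 kcal/mol for the barrier in electronic energy above the complex of the two partners at ωB97M-V/def2-TZVP//B3LYP-D3(BJ)/def2-SVP in the gas phase was 7.2 kcal/mol too low.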